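In `CO[C:6]1=[CH:8]C[CH:9]=[CH:1]1.FC(F)C[CH:4]=[O:5]>>CO[C:6]1=[CH:1][C@@H:9]2C[C@H:8]1[C@@H:4](CC(F)F)[O:5]2`, a methoxy group sits on C6, and C6 is bonded to C8, one of the two ring carbons that take a new bond. The ring `CO[C:6]1=[CH:8]C[CH:9]=[CH:1]1` holds five carbon atoms, with a methylene group between C8 and the other such carbon, C9. C9 is double-bonded to C1, and C1 is joined to C6. In the partner `[O:5]=[CH:4]CC(F)F`, C4 is the aldehyde carbon, double-bonded to O5, and it carries a chain that ends in a carbon with two fluorine atoms. As drawn, from left to right, this step is a hetero-Diels-Alder reaction of a diene with a heterodienophile.

Two bonds form as drawn: C8-C4 forms between the ring and the aldehyde carbon, and C9-O5 closes the oxygen bridge. C4-O5 drops to a single bond, C8-C6 drops to a single bond, C1-C9 drops to a single bond, and C6-C1 rises to a double bond. In the product `CO[C:6]1=[CH:1][C@@H:9]2C[C@H:8]1[C@@H:4](CC(F)F)[O:5]2`, the methoxy group remains on C6. At the saddle point, which is exo, the reacting atoms form a ring of six atoms.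

The saddle point and the minima on both sides were optimised at B3LYP-D3(BJ)/def2-SVP, and each other level in this discussion is a single point on those structures. How high is the barrier to this step, and how far does the number differ from level to level? What does each level give for the reaction energy? The level is B3LYP-D3(BJ)/def2-SVP in the gas phase, the energies are given in electronic energy and a barrier is counted from the separated molecules, unless something else is named.

On the optimised structures, the step has a barrier of 12.1 kcal/mol at B3LYP-D3(BJ)/def2-SVP in the gas phase, in electronic energy, above the separated molecules. One single-point evaluation brings a barrier of 17.8 kcal/mol at B3LYP/6-31G(d)//B3LYP-D3(BJ)/def2-SVP in the gas phase, in electronic energy, above the separated molecules. The other single point yields a barrier of 17.0 kcal/mol at ωB97X-D/def2-TZVP//B3LYP-D3(BJ)/def2-SVP in the gas phase, in electronic energy, above the separated molecules.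

Now the two ends of the path. The optimised minima give a -13.8 kcal/mol reaction energy at B3LYP-D3(BJ)/def2-SVP in the gas phase, in electronic energy, between the separate, relaxed molecules of the two sides. The step carries a -8.1 kcal/mol reaction energy at B3LYP/6-31G(d)//B3LYP-D3(BJ)/def2-SVP in the gas phase, in electronic energy, between the separate, relaxed molecules of the two sides in the first single point. The second single point returns a -13.1 kcal/mol reaction energy at ωB97X-D/def2-TZVP//B3LYP-D3(BJ)/def2-SVP in the gas phase, in electronic energy, between the separate, relaxed molecules of the two sides.

What follows concerns this one saddle point and these levels alone, and the barrier is the quantity compared. With B3LYP-D3(BJ)/def2-SVP as the reference, B3LYP/6-31G(d)//B3LYP-D3(BJ)/def2-SVP gives a barrier, counted from the separated molecules, that is 5.7 kcal/mol higher, in electronic energy in the gas phase. For the second single point, with B3LYP-D3(BJ)/def2-SVP as the reference, ωB97X-D/def2-TZVP//B3LYP-D3(BJ)/def2-SVP gives a barrier, counted from the separated molecules, that is 4.9 kcal/mol higher, in electronic energy in the gas phase.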